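How high is the barrier of this step, when one saddle point can be quoted as several different numbers?

Let us start with the drawing: `CC(=O)O/[C:1]([CH:3]=[CH2:8])=[CH:6]/[CH:10]=[CH:7]\[CH3:5]>>CC(=O)O[C:1](=[CH:3]/[CH3:8])/[CH:6]=[CH:10]\[CH:7]=[CH2:5]`. Read the carbon chain from one end to the other and you meet C5, C7, C10, C6, C1, C3 and C8, in that order. C5 is a methyl carbon, and it holds H5, the atom that moves. C8 is a methylene end, joined by a double bond to C3. C3 is attached to C1, and C1 carries the acetoxy group through its oxygen. On the product side, C8 is the methyl carbon and C5 is the methylene end.

So H5-C5 breaks and H5-C8 forms. In the same step, C7-C10, C6-C1 and C3-C8 each drop to a single bond, while C5-C7, C10-C6 and C1-C3 each rise to a double bond.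

The step drawn here, read from left to right, is a [1,7]-sigmatropic hydrogen shift.

That leaves us with two questions. How high is the saddle point for each kind of energy? And where does the path end?

We need a convention before any number: what follows is electronic energy at ωB97M-V/def2-TZVP on geometries from B3LYP-D3(BJ)/def2-SVP in the gas phase wherever nothing else is named, with each barrier counted from the reactant at its lowest located minimum. On that footing, the calculation places this step at a 28.2 kcal/mol barrier in electronic energy above the reactant at its lowest located minimum at ωB97M-V/def2-TZVP//B3LYP-D3(BJ)/def2-SVP in the gas phase.

Now take the kinds of energy one at a time. The next one brings in the vibrations of the molecule, and here the step has a 25.8 kcal/mol barrier in electronic energy with zero-point energy above the reactant at its lowest located minimum at ωB97M-V/def2-TZVP//B3LYP-D3(BJ)/def2-SVP in the gas phase. Moving on, we reach a 24.7 kcal/mol barrier in enthalpy above the reactant at its lowest located minimum at ωB97M-V/def2-TZVP//B3LYP-D3(BJ)/def2-SVP in the gas phase. After that comes a 28.1 kcal/mol barrier in free energy (harmonic, 1 atm) above the reactant at its lowest located minimum at ωB97M-V/def2-TZVP//B3LYP-D3(BJ)/def2-SVP in the gas phase. Going from electronic energy to free energy (harmonic, 1 atm) at B3LYP-D3(BJ)/def2-SVP in the gas phase moves the barrier, counted from the reactant at its lowest located minimum, by 0.1 kcal/mol, which counts as about the same.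

The standard state is the next thing to vary. With it, the step has a 28.1 kcal/mol barrier in free energy (harmonic, 1 M) above the reactant at its lowest located minimum at ωB97M-V/def2-TZVP//B3LYP-D3(BJ)/def2-SVP in the gas phase.

One more treatment remains, and it needs a word of explanation. The treatment of low modes after Grimme gives each vibration an entropy between that of a harmonic oscillator and that of a free rotor, closer to the rotor the softer the vibration, while zero-point energy and enthalpy stay harmonic. Treated this way, the step has a 27.4 kcal/mol barrier in free energy (low modes after Grimme, 1 atm) above the reactant at its lowest located minimum at ωB97M-V/def2-TZVP//B3LYP-D3(BJ)/def2-SVP in the gas phase. At the other standard state, it has a 27.4 kcal/mol barrier in free energy (low modes after Grimme, 1 M) above the reactant at its lowest located minimum at ωB97M-V/def2-TZVP//B3LYP-D3(BJ)/def2-SVP in the gas phase.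

Finally, where does the step lead? The step has a 0.0 kcal/mol reaction energy in electronic energy between the minima at the two ends of the path at ωB97M-V/def2-TZVP//B3LYP-D3(BJ)/def2-SVP in the gas phase. It also has a 0.2 kcal/mol reaction energy in electronic energy between the minima at the two ends of the path at B3LYP-D3(BJ)/def2-SVP in the gas phase.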